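`C[C:7](C)=[S+:3][O-:2].C[Si](C)(C)[C:4]#[CH:1]`

Two methyl groups sit on C7 of `C[C:7](C)=[S+:3][O-:2]`, and a trimethylsilyl group sits on C4 of `C[Si](C)(C)[C:4]#[CH:1]`, while C1, at the other end of the triple bond, carries one hydrogen. The product as drawn is `C[Si](C)(C)[C:4]1=[CH:1][O:2][S:3][C:7]1(C)C`. As drawn, from left to right, this step is a 1,3-dipolar cycloaddition of a sulfine (a thiocarbonyl oxide) to an alkyne. In the sulfine, C7 is double-bonded to S3, which bears a formal positive charge, and S3 is bonded to O2, which bears a formal negative charge. Two bonds form. C7-C4 joins the carbon with the two methyl groups to the alkyne carbon with the silicon substituent, and O2-C1 joins the oxygen to the alkyne carbon with the hydrogen. The drawing therefore places the two methyl groups and the trimethylsilyl group on neighbouring carbons. The product is a five-membered ring of S3, O2, C1, C4 and C7, and its drawing carries no formal charges. C7-S3 drops to a single bond. C4-C1, a triple bond in the alkyne, is a double bond in the product. Every barrier is taken from the separated molecules; the barriers told here are electronic energies, all at B3LYP-D3(BJ)/def2-SVP; nothing was optimised in a solvent model: the gas-phase geometries are kept, and the energy in such a model is computed on them as they are. This step has a barrier of 13.1 kcal/mol in the gas phase and one of 15.1 kcal/mol in a conductor-like polarizable continuum model of toluene, and the shift is +2.0 kcal/mol. Taking the 695 counted steps of the class together, this change of medium moves the barrier by +1.7 kcal/mol in the median; +0.9 kcal/mol to +2.3 kcal/mol covers eight of ten steps; this step, itself counted, lies within that span. If a further step of this class is in question, the barrier in the conductor-like model of toluene is estimated as the one in the gas phase plus 1.7 kcal/mol, the margin being 0.8 kcal/mol (so far does the span reach from its median); the margin speaks of the shift alone and leaves open whether the continuum model is right. Carried out on this step, the rule gives 13.1 kcal/mol plus 1.7 kcal/mol, that is 14.8 kcal/mol, while the conductor-like model of toluene gives 15.1 kcal/mol, and that leaves 0.3 kcal/mol, inside the margin; the barrier in the gas phase, left as it is, lies 2.0 kcal/mol from the value computed in the conductor-like model of toluene. Oxidised sulfur needs a larger basis than def2-SVP. This step's gas-phase barrier is better taken from ωB97M-V/def2-TZVP, which on the same geometries gives 23.4 kcal/mol.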